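`CC(=O)[C:2]#[N+:1][O-:9].COc1ccc(C[C:6]#[CH:7])cc1`

Which bonds between the labelled atoms are new on the product side of this step, which are gone, and what sits at the atoms that react?

On the left, C2 of `CC(=O)[C:2]#[N+:1][O-:9]` carries an acetyl group through its carbonyl carbon, and C6 of `COc1ccc(C[C:6]#[CH:7])cc1` carries a methylene group, which links it to a benzene ring with a methoxy group in the para position. C7, the terminal carbon of the alkyne, carries one hydrogen. The right side is the single molecule `COc1ccc(C[c:6]2[c:2](C(C)=O)[n:1][o:9][cH:7]2)cc1`.

As drawn, from left to right, this step is a 1,3-dipolar cycloaddition of a nitrile oxide to an alkyne.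

In the nitrile oxide, C2 is triple-bonded to N1, N1 carries a formal positive charge, and O9, bonded to N1, carries a formal negative charge. C2 and O9 are the two ends of this chain of three atoms. In the alkyne, C6 and C7 are joined by a triple bond.

On the product side, C2-C6 is a new bond and O9-C7 is a new bond. The pairing is fixed by the drawing: C2 is bonded to C6, the alkyne carbon with the methylene group, and O9 is bonded to C7, the alkyne carbon with the hydrogen. The product contains a ring of five atoms, in the sequence C2, N1, O9, C7, C6. The atom pairs C2-N1 and C6-C7 both stand in that ring as ring bonds. The formal charges on N1 and O9 are absent from the product. The acetyl group and the methylene group stand on adjacent ring atoms.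

The geometries come from B3LYP-D3(BJ)/def2-SVP and stay the same at both levels; all energies are electronic energies in the gas phase; a reaction energy is the difference between the separate, relaxed molecules of the two sides. This step's reaction energy reads -85.3 kcal/mol at B3LYP-D3(BJ)/def2-SVP and -88.0 kcal/mol at ωB97M-V/def2-TZVP: a shift of -2.7 kcal/mol. Over 231 counted steps of this class, the same change of level shifts the reaction energy by -3.5 kcal/mol in the median, by -4.5 kcal/mol to -2.6 kcal/mol in eight of ten; among those counted, this step lies inside that span. For a further step in this class, take 3.5 kcal/mol off the value at B3LYP-D3(BJ)/def2-SVP, and the result estimates its reaction energy at ωB97M-V/def2-TZVP, allowing 1.0 kcal/mol, as far as that span reaches from the median; the margin tells how well the one level can stand in for the other in this class, not how accurate either is. For this step the rule yields -85.3 kcal/mol less 3.5 kcal/mol, that is -88.8 kcal/mol; at ωB97M-V/def2-TZVP the calculation gives -88.0 kcal/mol, a gap of 0.8 kcal/mol, inside the margin.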